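How does this step go, and how high is its barrier: `c1(-c2c(F)cc(Cl)cc2-c2cc(F)c(cc2)CNc2n[nH][c:7]c2N(C(=O)c2cc(OC)no2)C[CH:9]=[CH2:3])noc(n1)C>>Clc1cc(-c2ccc(c(F)c2)CNc2c3[c:7]([C@@H:9]([CH2:3])CN3C(c3cc(OC)no3)=O)[nH]n2)c(c(F)c1)-c1noc(C)n1`?

C9-C7 has to form, and C3-C9 becomes a single bond; no bond breaks in the drawing. What happens here is a closure of a five-membered ring by an aryl radical onto an allyl group.

Now read the neighbours of the reacting atoms. C7 is a ring carbon that carries no hydrogen in the reactant, and it stands between the ring nitrogen bearing hydrogen and the ring carbon bearing the amide nitrogen. That amide nitrogen also holds the allyl group. C9 is the inner alkene carbon, with one hydrogen, and a methylene group joins it to the amide nitrogen. C3 is the terminal alkene carbon, with two hydrogens. In the product, C9 is a stereocentre in the new ring, and C3 is a methylene end carrying the unpaired electron.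

Two questions are open. How far apart are C9 and C7 in the transition structure? And how far has C3-C9 moved from a double bond there?

The optimised saddle point shows C9-C7 measuring 2.23 Å in the transition state and a C3-C9 distance of 1.35 Å in the transition structure. Beside these, the reactant shows C3-C9 measuring 1.32 Å at the path's reactant end. The product shows C3-C9 measuring 1.48 Å at the end of the path, with C9-C7 of length 1.50 Å at the path's end.

That leaves the energy: how large is the barrier, and where does the step finish? For these numbers, barriers count from the path's first minimum, in gas-phase free energy (low modes after Grimme, at 298 K and 1 atm). The source of both geometries and energies is OrbMol v2, a neural network potential. The computation finds an 8.5 kcal/mol barrier. For the whole step it has a -25.0 kcal/mol reaction energy from start to end of the path. A single starting conformer lies behind the barrier. The potential stands in for ωB97M-V in def2-TZVPD.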